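How far have the two new bonds come by the time this pair of molecules stands at its transition state?

The step as drawn is `O=C1CC/[N+:2](=[CH:9]\c2ccccc2)[N-:5]1.[CH2:3]=[O:4]>>O=C1CC[N:2]2[C@H:9](c3ccccc3)[O:4][CH2:3][N:5]12`. The step drawn here, read from left to right, is a 1,3-dipolar cycloaddition of an azomethine imine to a carbonyl group. Partner A is `O=C1CC/[N+:2](=[CH:9]\c2ccccc2)[N-:5]1`, which bears N2, N5 and C9, and partner B is `[CH2:3]=[O:4]`, which bears C3 and O4.

What stands on the reacting atoms? Partner A is built on a five-membered ring that holds a carbonyl group and two methylene groups. N2 and N5 are neighbours in that ring, N2 with a formal positive charge and N5 with a formal negative charge. N5 is also bonded to the carbonyl carbon. C9 stands outside the ring, double-bonded to N2, and carries a phenyl group and one hydrogen. Partner B consists of the double bond between C3 and O4, with two hydrogens on C3.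

Which bonds have to change? Two bonds form: C9-O4 and N5-C3. C9-N2 drops to a single bond, and O4-C3 drops to a single bond as well. In the product, two five-membered rings share the bond between the two nitrogen atoms, and both formal charges are gone.

How long are the new bonds at the saddle point? The optimised structure has C9-O4 at 2.07 Å and N5-C3 at 1.85 Å at the transition state. The new ring then closes, with C9-O4 at 1.42 Å at the product end of the path and N5-C3 at 1.46 Å.

How much bonding do those distances carry? The charges are IAO charges and the bond orders are of Wiberg's kind, in the IAO basis, at B3LYP-D3(BJ)/def2-SVP. The new contacts appear as C9-O4 with a bond order of 0.30 at the transition state and N5-C3 with a bond order of 0.54. C9-O4 has covered 30% of the way to its product bond order, and N5-C3 has covered 52% of the way to its product bond order.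

And the two drawn double bonds? Here the calculation has C9-N2 with a bond order of 1.44 and O4-C3 with a bond order of 1.41.

Where on the path does this point lie? The path has a single stage. The two forming bonds have made 41% of their change in bond order on average at the transition state, and this is a central transition state.

Which partner gives electrons to the other? Partner A has given up 0.23 e of charge at the transition state, and partner B has taken up 0.23 e of charge at the transition state. The nitrogen end of the new ring shows a charge of -0.35 e on N5 at the reactant end of the path and a charge of -0.25 e on N5 at the transition state. The oxygen end shows a charge of -0.41 e on O4 at the reactant end of the path and a charge of -0.53 e on O4 at the transition state.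

How high is the climb to this structure? The level is ωB97X-D/def2-TZVP//B3LYP-D3(BJ)/def2-SVP in the gas phase, the energies are given in free energy (harmonic, 1 atm) and a barrier is counted from the complex of the two partners, unless something else is named. The calculation gives a barrier of 13.6 kcal/mol above the complex of the two partners, in free energy (harmonic, 1 atm) at ωB97X-D/def2-TZVP//B3LYP-D3(BJ)/def2-SVP in the gas phase.

Where does the step end? The bicyclic product closes the path with a reaction energy of -14.3 kcal/mol between the minima at the two ends of the path, in free energy (harmonic, 1 atm) at ωB97X-D/def2-TZVP//B3LYP-D3(BJ)/def2-SVP in the gas phase.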